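`C[n:3]1[n:9][n:6][c:7](-c2ccc(-c3ccc(F)cc3)cc2)[n:8]1`

Bonds to track: C7-N6 and N3-N9, in `C[n:3]1[n:9][n:6][c:7](-c2ccc(-c3ccc(F)cc3)cc2)[n:8]1>>C[N-:3][N+:8]#[C:7]c1ccc(-c2ccc(F)cc2)cc1.[N:9]#[N:6]`. The step drawn here, read from left to right, is a loss of dinitrogen from a 2-substituted tetrazole to a nitrile imine.

Note for later: C7-N6 breaks and N3-N9 breaks, and no bond forms between atoms that were apart. The reactant is a five-membered ring of four nitrogens and one carbon, read round as N3, N9, N6, C7, N8. N3 carries the methyl group, the one substituent on a ring nitrogen. C7 is the ring carbon and carries a phenyl ring; the para position of that phenyl ring carries another phenyl ring, which has a fluorine at its own para position. N9 and N6 are bonded to each other and have no substituent. That pair ends up as dinitrogen, where N9-N6 is drawn as a triple bond. The other product is an open chain: methyl group, N3, N8, C7, then the inner phenyl ring. In that chain N3 has a formal negative charge, N8 has a formal positive charge, and C7-N8 is drawn as a triple bond. Each of N3 and C7 has two neighbours there: the methyl carbon and N8 for N3, N8 and the inner phenyl ring for C7.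

A barrier is counted from the reactant at its lowest located minimum; one level serves throughout, B3LYP-D3(BJ)/def2-SVP, and the energies are electronic; the geometries are those optimised in the gas phase, and a solvent model enters by single-point energies on them. This step's barrier is 44.0 kcal/mol in the gas phase and 47.2 kcal/mol in a conductor-like polarizable continuum model of acetonitrile; that makes a shift of +3.2 kcal/mol. Looking at all 274 counted steps of this class, the shifts centre on a median of +3.0 kcal/mol, with eight of ten inside +1.0 kcal/mol to +3.6 kcal/mol; this step is one of the counted; it lies within that span. If a further step of this class is in question, add 3.0 kcal/mol to the value in the gas phase, and the result estimates that step's barrier in the conductor-like model of acetonitrile; that estimate has a margin of 2.0 kcal/mol (so far does the span reach from its median); the margin speaks of the shift alone and leaves open whether the continuum model is right; with 2.0 kcal/mol of margin on 3.0 kcal/mol, eight cases of ten share the sign of the shift, while its size runs from +1.0 kcal/mol to +3.6 kcal/mol. This step's barrier by the rule is 44.0 kcal/mol plus 3.0 kcal/mol, which is 47.0 kcal/mol; in the conductor-like model of acetonitrile the calculation finds 47.2 kcal/mol, so that 0.2 kcal/mol lies between the two, inside the margin; with nothing added the gap would be 3.2 kcal/mol.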